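`CC(=O)[C:6]#[N+:3][O-:9].CO/[CH:8]=[CH:2]/C`

The bonds change within a ring of five atoms at the saddle point: C6, N3 and O9 from one molecule, C8 and C2 from the other. The three-atom partner is `CC(=O)[C:6]#[N+:3][O-:9]`, in which C6 carries an acetyl group and a triple bond to N3, N3 bears a formal positive charge, and O9 bears the formal negative charge. The two-atom partner is `CO/[CH:8]=[CH:2]/C`, an alkene whose C8 carries a methoxy group and whose C2 carries a methyl group, the two groups being trans across the double bond. In the product `CO[C@@H:8]1[O:9][N:3]=[C:6](C(C)=O)[C@H:2]1C` these five atoms are joined in one heterocycle. Two new bonds are needed for that: C6-C2 forms, and O9-C8 forms. Reading the drawn structures further, C6-N3 drops to a double bond, and C2-C8 drops to a single bond. The formal charges on N3 and O9 are gone in the product. The oxygen end of the three-atom unit is thus attached to the carbon that bears the methoxy group, and the carbon end to the carbon that bears the methyl group.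

The saddle point and the minima on both sides were optimised at B3LYP-D3(BJ)/def2-SVP in the gas phase, and every other level named below is a single point on those geometries. How high is the barrier of this step, and what does the ring closure return? A convention comes before any answer: unless something else is named, an energy here is an electronic energy at B3LYP-D3(BJ)/def2-SVP in the gas phase, and a barrier is counted from the separated molecules. For the geometry's own level the calculation finds a 3.0 kcal/mol barrier in electronic energy above the separated molecules at B3LYP-D3(BJ)/def2-SVP in the gas phase. The matching value for the whole step is a reaction energy of -51.0 kcal/mol in electronic energy between the separate, relaxed molecules of the two sides at B3LYP-D3(BJ)/def2-SVP in the gas phase.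

How does the number differ when the basis set is exchanged and the rest of the name is kept? The first such single point yields a 1.7 kcal/mol barrier in electronic energy above the separated molecules at B3LYP-D3(BJ)/6-31G(d)//B3LYP-D3(BJ)/def2-SVP in the gas phase. Set against the geometry's own level, going from B3LYP-D3(BJ)/def2-SVP to B3LYP-D3(BJ)/6-31G(d)//B3LYP-D3(BJ)/def2-SVP, in electronic energy in the gas phase, lowers the barrier, counted from the separated molecules, by 1.4 kcal/mol. Its value for the step is a reaction energy of -54.7 kcal/mol in electronic energy between the separate, relaxed molecules of the two sides at B3LYP-D3(BJ)/6-31G(d)//B3LYP-D3(BJ)/def2-SVP in the gas phase. The next basis set in the series brings a 5.1 kcal/mol barrier in electronic energy above the separated molecules at B3LYP-D3(BJ)/def2-TZVP//B3LYP-D3(BJ)/def2-SVP in the gas phase. Here going from B3LYP-D3(BJ)/def2-SVP to B3LYP-D3(BJ)/def2-TZVP//B3LYP-D3(BJ)/def2-SVP, in electronic energy in the gas phase, raises the barrier, counted from the separated molecules, by 2.1 kcal/mol. It comes with a reaction energy of -46.8 kcal/mol in electronic energy between the separate, relaxed molecules of the two sides at B3LYP-D3(BJ)/def2-TZVP//B3LYP-D3(BJ)/def2-SVP in the gas phase.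

What remains is the single point whose name differs in the other part as well. It has a 9.8 kcal/mol barrier in electronic energy above the separated molecules at M06-2X/def2-TZVP//B3LYP-D3(BJ)/def2-SVP in the gas phase. Alongside stands a reaction energy of -55.1 kcal/mol in electronic energy between the separate, relaxed molecules of the two sides at M06-2X/def2-TZVP//B3LYP-D3(BJ)/def2-SVP in the gas phase. Against the level of the optimisation, going from B3LYP-D3(BJ)/def2-SVP to M06-2X/def2-TZVP//B3LYP-D3(BJ)/def2-SVP, in electronic energy in the gas phase, raises the barrier, counted from the separated molecules, by 6.7 kcal/mol.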